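`C=C/[CH:5]=[CH:8]\[CH:1]=[CH:3]/[CH2:2]c1cc(F)cc(F)c1>>C=C[CH2:5]/[CH:8]=[CH:1]\[CH:3]=[CH:2]\c1cc(F)cc(F)c1`

`C=C/[CH:5]=[CH:8]\[CH:1]=[CH:3]/[CH2:2]C1CCC1>>C=C[CH2:5]/[CH:8]=[CH:1]\[CH:3]=[CH:2]\C1CCC1`

As drawn, from left to right, either reaction is a [1,5]-sigmatropic hydrogen shift.

Same in both reactions: the reactant is an open chain of seven carbons with three conjugated double bonds. Reading along the chain, there is a vinyl group, then C5, C8, C1 and C3, and at the other end C2, a saturated carbon that holds H2, one further hydrogen and a substituent. The bond changes are also shared. H2-C5 forms and H2-C2 breaks. C2-C3 rises to a double bond and C1-C8 rises to a double bond, while C3-C1 drops to a single bond and C8-C5 drops to a single bond.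

The one thing that differs is the substituent on C2. In the 3,5-difluorophenyl member it is a benzene ring bonded to C2 through one ring carbon, with two fluorine atoms, each meta to that carbon. In the cyclobutyl member it is a saturated carbocycle, also bonded to C2 through one ring carbon. That ring has four carbons. Either way the group stands directly on a reacting atom, the carbon that holds H2 in the reactant. Nothing inside either group changes as drawn.

Each product keeps the seven-carbon chain: a conjugated diene runs from C8 to C2, with the substituent on its C2 end, and C5, now saturated and holding the former H2, separates that diene from the vinyl group.

For either member a barrier is the height above the reactant at its lowest located minimum; the barriers are given at B3LYP-D3(BJ)/def2-SVP, in the gas phase, all of them; each structure is optimised at B3LYP-D3(BJ)/def2-SVP, and the harmonic frequencies are computed on it at the same level; which barrier is the lower is said only for gaps over 1.0 kcal/mol; the zero-point-corrected energy is the electronic energy plus the zero-point energy of the harmonic vibrations.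

The 3,5-difluorophenyl member's barrier stands at 35.9 kcal/mol and the cyclobutyl member's at 39.7 kcal/mol in electronic energy; the 3,5-difluorophenyl member's is the lower by 3.8 kcal/mol.

In the zero-point-corrected energy one finds a barrier of 32.5 kcal/mol for the 3,5-difluorophenyl member and of 36.2 kcal/mol for the cyclobutyl member; the 3,5-difluorophenyl member's is the lower by 3.7 kcal/mol.

Going from electronic energy to the zero-point-corrected energy, the barrier of the 3,5-difluorophenyl member moves by -3.4 kcal/mol, that of the cyclobutyl member by -3.5 kcal/mol; taken as the cyclobutyl member's barrier less the 3,5-difluorophenyl member's, the gap is +3.8 kcal/mol in electronic energy and +3.7 kcal/mol in the zero-point-corrected energy, a move of 0.1 kcal/mol.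

For the 243 pairs counted in this class, which 139 reactions make up, the same change of the kind of energy moves a barrier by 3.2 kcal/mol in the median and a pair's gap by 0.1 kcal/mol, sizes without sign; eight of ten gaps move by 0.2 kcal/mol or less; the order that is called in electronic energy, in 113 pairs, stands in the zero-point-corrected energy in 110, is turned round in none and is too close to call in 3; this pair is among those counted.

As for a further pair of this class, carry the gap over from electronic energy to the zero-point-corrected energy unchanged and allow 0.2 kcal/mol, which covers eight cases of ten; against a gap's 0.1 kcal/mol, a barrier's own median move is 3.2 kcal/mol: twice as much or more; none of these numbers says how accurate the harmonic treatment is.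

For this pair the gap's move is 0.1 kcal/mol: within the 0.2 kcal/mol that covers eight cases of ten; the order of the two holds, with the 3,5-difluorophenyl member the lower in electronic energy as in the zero-point-corrected energy.

How often such an estimate holds was counted on some computed cases of the class; for further cases it may hold less often.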